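I start with the reaction as drawn: `C/[N+:9]([CH2-:1])=[CH:8]/[C:7](C)=O.CN(C)C(=O)[C:2]#[CH:6]>>CN(C)C(=O)[C:2]1=[CH:6][CH2:1][N:9](C)[C@@H:8]1[C:7](C)=O`. I read the left partner atom by atom. C1 is a methylene end, and it bears the formal negative charge. C1 is bonded to N9. N9 bears the formal positive charge and a methyl group. N9 is drawn with a double bond to C8. C8 holds one hydrogen and an acetyl group, attached through C7. Now the right partner. C2 and C6 are joined by a triple bond. C2 carries the dimethylamide group. C6 carries one hydrogen.

The step drawn here, read from left to right, is a 1,3-dipolar cycloaddition of an azomethine ylide to an alkyne.

Now the far side of the arrow. C8 is bonded to C2 there. C1 is bonded to C6 there. So two bonds form, C8-C2 and C1-C6. C2-C6 is drawn double on that side, and C8-N9 is drawn single. The acetyl group stays on C8, and the dimethylamide group stays on C2. The product as drawn holds a five-membered ring with one nitrogen in it.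

Two things stay open for me: where the transition state lies on the path, and the order in which the two new bonds change. I fix my terms now. For everything below, unless the sentence names something else, read every energy as electronic energy at B3LYP-D3(BJ)/def2-SVP in the gas phase and every barrier as measured from the complex of the two partners. Also, by bond order is meant the Wiberg bond order in the IAO basis, by charge the IAO charge.

I take C8-C2 and C1-C6 and read their lengths. In the calculation, 2% into the stretch of the path in which the bonds change, the electronic energy at B3LYP-D3(BJ)/def2-SVP in the gas phase stands at 3.6 kcal/mol above the complex of the two partners; C8-C2 is 2.83 Å long (bond order 0.05), C1-C6 is 2.60 Å long (0.09).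

Where does the transition state lie? The transition state comes at 25% of the stretch of the path in which the bonds change. How high is it? The climb comes out as a barrier of 6.7 kcal/mol above the complex of the two partners, in electronic energy at B3LYP-D3(BJ)/def2-SVP in the gas phase. Right beside it stands a barrier of 8.8 kcal/mol above the complex of the two partners, in electronic energy at ωB97M-V/def2-TZVP//B3LYP-D3(BJ)/def2-SVP in the gas phase.

How far have the bond changes come at that saddle point? Judged by how far the bond changes have come at the transition state, 22% on average (under 40% early, over 60% late), the transition state is early; the per cent of the stretch says where it lies on the way, which is another measure. Which of C1-C6 and C8-C2 has come further there? At the transition state, C8-C2 is less advanced than C1-C6.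

Do C1-C6 and C8-C2 change together or one after the other? Along the path C1-C6 changes before C8-C2. I want the place of each bond on the path. C1-C6 reaches half of its change at 36% of the stretch of the path in which the bonds change, and C8-C2 reaches half of its change at 65% of that stretch. I commit to the overall form as well: the path runs in one stage.

I return to C8-C2 and C1-C6 once more and read them again. In the computed path, 97% into the stretch of the path in which the bonds change, the electronic energy at B3LYP-D3(BJ)/def2-SVP in the gas phase stands at 44.0 kcal/mol below the complex of the two partners; C8-C2 is 1.62 Å long (bond order 0.89), C1-C6 is 1.54 Å long (0.99). At 97% of that stretch the path is not yet at its end: the energy there lies 11.9 kcal/mol above the minimum at the product end of the path. The calculation gives a -55.9 kcal/mol reaction energy between the minima at the two ends of the path, in electronic energy at B3LYP-D3(BJ)/def2-SVP in the gas phase.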